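`Fc1ccccc1[C:1]#[N+:5][S-:9].COC[C:4]#[CH:6]>>COC[c:4]1[s:9][n:5][c:1](-c2ccccc2F)[cH:6]1`

`Fc1ccccc1[C:1]#[N+:5][S-:9].CC[C:4]#[CH:6]>>CC[c:4]1[s:9][n:5][c:1](-c2ccccc2F)[cH:6]1`

The two reactions shown share their class: either one, taken from left to right as drawn, is a 1,3-dipolar cycloaddition of a nitrile sulfide to an alkyne.

The single change between the two structures lies in the group on C4: the methoxymethyl member carries a methoxymethyl group there, the ethyl member an ethyl group. In both groups a methylene carbon is bonded to C4. In the methoxymethyl member an oxygen atom stands between this methylene carbon and the methyl group; in the ethyl member the methylene carbon is bonded directly to the methyl group. The left-hand side of each reaction holds two molecules. One is the same nitrile sulfide in both members, with an ortho-fluorophenyl group on C1, a positive formal charge on N5 and a negative formal charge on S9. The other is a terminal alkyne, with the hydrogen on C6 and the varied group on C4. The right-hand side of each reaction holds one neutral molecule with a five-membered ring of one sulfur, one nitrogen and three carbon atoms. Two bonds form in both members: C1-C6 and S9-C4. The triple bonds C1-N5 and C6-C4 of the left-hand side are gone, and each of these atom pairs is joined by a ring bond on the right-hand side. The varied group sits on C4 on both sides, and C4 is an atom whose bonds change. On the right-hand side C4 is a ring carbon bonded to S9. The oxygen atom of the methoxymethyl group stands two bonds away from C4.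

The four numbers rest on the structures optimised at B3LYP-D3(BJ)/def2-SVP; either member's reaction energy is a difference between the separate, relaxed molecules of the two sides: right-hand side less left-hand side; neither the kind of energy nor the medium changes: each number is an electronic reaction energy in the gas phase; lower means more negative or less positive, and a lower member is named only where the two differ by more than 1.0 kcal/mol. The methoxymethyl member's reaction energy at B3LYP/def2-SVP amounts to -75.1 kcal/mol, the ethyl member's to -73.3 kcal/mol; the methoxymethyl member's reaction energy is the lower of the two, by 1.8 kcal/mol. At B3LYP-D3(BJ)/def2-SVP the methoxymethyl member shows a reaction energy of -83.3 kcal/mol, the ethyl member one of -81.2 kcal/mol; the methoxymethyl member's reaction energy is the lower of the two, by 2.1 kcal/mol. Subtracting the methoxymethyl member's reaction energy from the ethyl member's gives the energy of a formal exchange: the ethyl member's reaction forwards, the methoxymethyl member's backwards. The methoxymethyl member's reaction energy shifts by -8.2 kcal/mol between B3LYP/def2-SVP and B3LYP-D3(BJ)/def2-SVP; the ethyl member's shifts by -7.9 kcal/mol: the difference goes from +1.8 kcal/mol to +2.1 kcal/mol, a change of 0.3 kcal/mol. Within the class (434 counted pairs from 325 reactions), this change of level shifts a reaction energy by 8.4 kcal/mol and the difference within a pair by 0.3 kcal/mol, median sizes; in eight pairs out of ten the difference changes by at most 0.9 kcal/mol; ranking is possible at B3LYP/def2-SVP for 262 pairs: at B3LYP-D3(BJ)/def2-SVP the ranking comes out the same in 212, opposite in none, too close to call in 50; this pair is one of the pairs counted for the class. For a pair of the class that was not counted, the difference at B3LYP-D3(BJ)/def2-SVP can be put equal to the one at B3LYP/def2-SVP, a rule that is off by 0.9 kcal/mol or less eight times out of ten; the lower member stays the lower in 212 of 262 pairs that can be ranked; single reaction energies are shifted at least twice as much, 8.4 kcal/mol against 0.3 kcal/mol in the median; the 0.9 kcal/mol reflects how the differences scatter, not how accurate either level is. The rule, applied to this pair, misses by 0.3 kcal/mol, within the 0.9 kcal/mol allowed; the methoxymethyl member stays the lower member, at B3LYP/def2-SVP and at B3LYP-D3(BJ)/def2-SVP.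

How often such an estimate holds was counted on some computed cases of the class; for further cases it may hold less often.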